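A: Start from the drawing, `CN(C)[C:9]([O:5][C@H:4](C=O)[CH:7]=[CH2:2])=[CH2:6]`. C9 carries a dimethylamino group, the oxygen O5 and the methylene end C6. O5 is bound to C4, and C4 bears an aldehyde group and the vinyl unit made of C7 and C2.

B: Which bonds have to change on the way to `CN(C)[C:9](=[O:5])[CH2:6][CH2:2]/[CH:7]=[CH:4]/C=O`?

A: C6-C2 forms and O5-C4 breaks. In the drawn product C9-O5 rises to a double bond and C4-C7 rises to a double bond. C6-C9 drops to a single bond, and C7-C2 drops to a single bond. At the transition state the reacting atoms form a ring of six atoms, a chair, with the aldehyde carbonyl s-trans to the developing C4-C7 double bond.

B: What would one say about the height of the climb from the structures alone?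

A: The forecaster reasoned that the dimethylamino group makes its fragment electron-rich and polarises the transition state. It reasoned that this should put the barrier below that of an unsubstituted allyl vinyl ether. The aldehyde on C4 was expected to help the oxygen-carbon cleavage and to stabilise the developing double bond by conjugation.

B: And the energy of the reaction as a whole?

A: The forecaster thought that turning the starting ketene N,O-acetal into an amide carbonyl would be a large gain. It also expected the trans enal of the product to add stabilisation by conjugation, so the step should run strongly downhill.

B: Fix the convention, then give the value.

A: Throughout, energies are given in electronic energy at ωB97M-V/def2-TZVP//B3LYP-D3(BJ)/def2-SVP in the gas phase, unless something else is named, and a barrier is counted from the reactant at its lowest located minimum. The saddle point stands for a 24.5 kcal/mol barrier in electronic energy above the reactant at its lowest located minimum at ωB97M-V/def2-TZVP//B3LYP-D3(BJ)/def2-SVP in the gas phase. On that height, the blind forecast of 22.0 kcal/mol for the barrier in electronic energy above the reactant at its lowest located minimum at ωB97M-V/def2-TZVP//B3LYP-D3(BJ)/def2-SVP in the gas phase was 2.5 kcal/mol too low.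

B: The balance between the two sides?

A: The blind forecast of -28.0 kcal/mol for the reaction energy in electronic energy between the separate, relaxed molecules of the two sides at ωB97M-V/def2-TZVP//B3LYP-D3(BJ)/def2-SVP in the gas phase was 10.3 kcal/mol too high.

B: Now vary the kind of energy.

A: With the vibrational ground level included, the calculation has a 23.5 kcal/mol barrier in electronic energy with zero-point energy above the reactant at its lowest located minimum at ωB97M-V/def2-TZVP//B3LYP-D3(BJ)/def2-SVP in the gas phase. The enthalpy of activation is the difference in enthalpy between the saddle point and the reactant, thermal terms included. Here going from electronic energy to enthalpy at B3LYP-D3(BJ)/def2-SVP in the gas phase lowers the barrier, counted from the reactant at its lowest located minimum, by 1.3 kcal/mol.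

B: And with the entropy term added?

A: That yields a 24.5 kcal/mol barrier in free energy (harmonic, 1 atm) above the reactant at its lowest located minimum at ωB97M-V/def2-TZVP//B3LYP-D3(BJ)/def2-SVP in the gas phase. Treating the low modes differently, going from electronic energy to free energy (low modes after Grimme, 1 atm) at B3LYP-D3(BJ)/def2-SVP in the gas phase moves the barrier, counted from the reactant at its lowest located minimum, by 0.5 kcal/mol, which counts as about the same. With the other standard state, going from electronic energy to free energy (harmonic, 1 M) at B3LYP-D3(BJ)/def2-SVP in the gas phase moves the barrier, counted from the reactant at its lowest located minimum, by 0.1 kcal/mol, which counts as about the same.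

B: Same geometries, other levels?

A: Keeping the structures of the saddle point and of the minima on both sides as B3LYP-D3(BJ)/def2-SVP gave them, the barrier in electronic energy above the reactant at its lowest located minimum in the gas phase is 18.1 kcal/mol at B3LYP-D3(BJ)/def2-SVP, 25.5 kcal/mol at M06-2X/def2-TZVP, 20.9 kcal/mol at PBE0-D3(BJ)/def2-SVP, 20.4 kcal/mol at PBE0-D3(BJ)/def2-TZVP and 24.5 kcal/mol at ωB97M-V/def2-TZVP.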